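The exam question: what does the transition state of the step `COC(=O)[N-:5]/[N+:1](C)=[N:2]/C.C[Se][CH:7]=[CH2:8]>>COC(=O)[N:5]1[N:1](C)[N:2](C)[CH2:8][C@H:7]1[Se]C` look like, and how much does it cost to reach it?

The forecaster could see the two structures, the bonds that change, the level, the medium and the question; it could see no number of the calculation. The step drawn here, read from left to right, is a 1,3-dipolar cycloaddition of an azimine to an alkene. Partner A is `C/[N:2]=[N+:1](\C)[N-:5]C(=O)OC`, which bears N1, N2 and N5, and partner B is `[CH2:8]=[CH:7][Se]C`, which bears C7 and C8.

In partner A the three nitrogens form a chain. N1 stands in the middle with a methyl group and a formal positive charge. N5 at one end bears the ester group and a formal negative charge. N2 at the other end bears a methyl group and is drawn double-bonded to N1. In partner B a methylseleno group stands on C7, and C8 is the methylene end of the double bond. Two bonds form, N2-C8 and N5-C7. The product holds a ring of five atoms, N5, N1, N2, C8 and C7, with the methylseleno group on C7.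

The forecaster reasoned that the methylseleno group would push electron density onto C8. It judged N2 to be the electrophilic end of the dipole. It expected C8 to reach toward N2 first. The N5-C7 contact should lag, since the forecaster took N5 for the electron-rich end of the dipole and pictured selenium shielding C7. The forecaster judged partner A a high-energy dipole and partner B an activated alkene. From that pairing it expected a low barrier above the complex. The forecaster expected one bond to be well on its way at the transition state and the other to be still long. It judged that transition state central.

How long are the two contacts at the saddle point? The optimised structure has N2-C8 measuring 1.98 Å at the transition state. The forecast of 2.05 Å for N2-C8 was 0.07 Å too long, which counts as a hit. The second contact comes out with N5-C7 measuring 2.45 Å. The forecast of 2.40 Å for N5-C7 was 0.05 Å too short, which counts as a hit. At the other end of the path the ring has N2-C8 measuring 1.46 Å at the product end of the path and N5-C7 measuring 1.46 Å.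

How high is the climb? The level is ωB97X-D/def2-TZVP//B3LYP-D3(BJ)/def2-SVP in the gas phase and the energies are given in electronic energy with zero-point energy, unless something else is named; a barrier is counted from the complex of the two partners. This step's numbers are for its exo transition state. The calculation arrives at a barrier in electronic energy with zero-point energy above the complex of the two partners at ωB97X-D/def2-TZVP//B3LYP-D3(BJ)/def2-SVP in the gas phase that comes to 24.7 kcal/mol. The blind forecast of 12.0 kcal/mol for the barrier in electronic energy with zero-point energy above the complex of the two partners at ωB97X-D/def2-TZVP//B3LYP-D3(BJ)/def2-SVP in the gas phase was 12.7 kcal/mol too low. The whole step comes with a -24.4 kcal/mol reaction energy in electronic energy with zero-point energy between the minima at the two ends of the path at ωB97X-D/def2-TZVP//B3LYP-D3(BJ)/def2-SVP in the gas phase.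

Which frontier orbitals face each other across the smallest gap? For partner A the calculation places the HOMO of partner A at -6.4 eV at B3LYP-D3(BJ)/def2-SVP and the LUMO of partner A at -1.7 eV at B3LYP-D3(BJ)/def2-SVP. Partner B has the HOMO of partner B at -5.7 eV at B3LYP-D3(BJ)/def2-SVP and the LUMO of partner B at -0.1 eV at B3LYP-D3(BJ)/def2-SVP. The gap from the HOMO of partner A to the LUMO of partner B at B3LYP-D3(BJ)/def2-SVP, 6.3 eV, is larger than the gap from the HOMO of partner B to the LUMO of partner A at B3LYP-D3(BJ)/def2-SVP, 4.0 eV.

Where does the charge go, and how far have the bonds come? By bond order is meant the Wiberg bond order in the IAO basis, by charge the IAO charge, at B3LYP-D3(BJ)/def2-SVP. On charge, partner A has taken up 0.13 e of charge at the transition state, and partner B has given up 0.13 e of charge at the transition state. The two new bonds show an N2-C8 bond order of 0.46 at the transition state and an N5-C7 bond order of 0.24. The bonds already present in the partners show an N2-N1 bond order of 1.29, a C8-C7 bond order of 1.47 and an N1-N5 bond order of 1.19. As for progress, N2-C8 has made 47% of its change in bond order, and N5-C7 has made 24% of its change in bond order. On average the two forming bonds stand at 35% of their change in bond order. Along the path N2-C8 changes before N5-C7. The path has a single stage. On the look of this saddle point: the blind forecast that the transition state would be central does not hold: this is an early transition state.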